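The forecaster reasoned that a chain of six carbons with a double bond at each end should shuffle its bonds around a six-membered ring in one motion. The drawn structures show what has to happen. The starting diene is `FC(F)(F)C(F)(F)[C:5]([CH2:4][CH2:6][CH:1]=[CH2:8])=[CH2:7]`. C5 carries the perfluoroethyl group and is doubly bonded to the methylene C7. C4 and C6 are the two saturated carbons of the chain, and C1 and C8 make up the terminal vinyl group. The single bond C6-C4 breaks. The bond C8-C7 forms between the two methylene ends. C4-C5 rises to a double bond and C5-C7 drops to a single bond. On the other side, C1-C6 rises to a double bond and C8-C1 drops to a single bond. Written out, the product is `FC(F)(F)C(F)(F)[C:5](=[CH2:4])[CH2:7][CH2:8][CH:1]=[CH2:6]`, which is the same compound as the starting material, with the perfluoroethyl group again on C5.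

The forecaster argued that a step leading from a compound back to itself should be thermoneutral. It reasoned that the transition state would therefore lie midway, and that the two partial bonds should be equal in length. The forecaster thought that the fluorinated group might tighten the partial bonds slightly and might ease the barrier a little. It reasoned that this gain would be largely cancelled by the cost that the size of the group would bring in the compact chair. The forecaster concluded that the barrier should stay close to that of a plain rearrangement of this type.

Now to the calculation. The reacting atoms form a ring of six in a chair, and the path has a single stage. The saddle point is marked by a single imaginary frequency of 591i cm-1. The optimised geometry there has a C8-C7 distance of 2.01 Å at the transition state. For this new bond, the forecast of 1.97 Å for C8-C7 is 0.04 Å shorter than the calculated value and counts as a hit. The bond that has to go starts from a C6-C4 distance of 1.55 Å at the reactant end of the path and arrives at a C6-C4 distance of 2.01 Å at the transition state. The forecast of 1.97 Å for C6-C4 is 0.04 Å shorter than the calculated value and counts as a hit.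

How far has each bond come by that point? A word on the bookkeeping: bond orders are Wiberg bond orders in the IAO basis and charges are IAO charges. The two partial bonds show a C8-C7 bond order of 0.52 at the transition state and a C6-C4 bond order of 0.52. The four bonds of the two allyl pieces show a C1-C6 bond order of 1.41, a C8-C1 bond order of 1.42 and a C4-C5 bond order of 1.38, with a C5-C7 bond order of 1.38. In terms of progress, C8-C7 has made 53% of its change in bond order, and C6-C4 has made 47% of its change in bond order. On average the two forming and breaking bonds stand at 50% of their change in bond order, and the bond changes come with a synchronicity of 0.94 at the transition state. As to where the saddle point lies along the path, the blind forecast that the transition state would be central holds: this is a central transition state.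

That leaves the energies. For these, what follows is free energy (harmonic, 1 M) at B3LYP-D3(BJ)/def2-SVP in the gas phase wherever nothing else is named, with each barrier counted from the minimum at the reactant end of the path. The two ends of the path are linked by a reaction energy in free energy (harmonic, 1 M) between the minima at the two ends of the path at B3LYP-D3(BJ)/def2-SVP in the gas phase that comes to 0.1 kcal/mol. The medium was tried too: going from the gas phase to the SMD (solvation model based on density) continuum model of toluene at B3LYP-D3(BJ)/def2-SVP, in electronic energy, moves the barrier, counted from the reactant at its lowest located minimum, by 0.4 kcal/mol, which counts as about the same. Likewise, going from the gas phase to the SMD (solvation model based on density) continuum model of acetonitrile at B3LYP-D3(BJ)/def2-SVP, in electronic energy, moves the barrier, counted from the reactant at its lowest located minimum, by 0.5 kcal/mol, which counts as about the same. Single points with other functionals yield a 32.5 kcal/mol barrier in free energy (harmonic, 1 M) above the minimum at the reactant end of the path at M06-2X/def2-TZVP//B3LYP-D3(BJ)/def2-SVP in the gas phase. A second one yields a 34.7 kcal/mol barrier in free energy (harmonic, 1 M) above the minimum at the reactant end of the path at ωB97X-D/def2-TZVP//B3LYP-D3(BJ)/def2-SVP in the gas phase. The climb from the diene to the chair comes out as a 29.8 kcal/mol barrier in free energy (harmonic, 1 M) above the minimum at the reactant end of the path at B3LYP-D3(BJ)/def2-SVP in the gas phase. Against that number, the blind forecast of 32.0 kcal/mol for the barrier in free energy (harmonic, 1 M) above the minimum at the reactant end of the path at B3LYP-D3(BJ)/def2-SVP in the gas phase lies 2.2 kcal/mol over the calculated value.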